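In `COC[N:2]=[N+:9]=[N-:3].FC(F)(F)Oc1ccc([C:6]#[N:7])cc1>>COC[n:2]1[n:9][n:3][n:7][c:6]1-c1ccc(OC(F)(F)F)cc1` the bonds to account for are N2-C6 and N3-N7, and both are new. What has to break? Nothing in the drawing comes apart: N2, N9 and N3 stay linked in a row, and C6 stays bonded to N7, while the drawn triple bond C6-N7 ends up inside a ring of five atoms in the product.

As drawn, from left to right, this step is a 1,3-dipolar cycloaddition of an organic azide to a cyano group.

What has to be known before any barrier means anything? Where the structures came from. The saddle point, at which the reacting atoms form a ring of five atoms, and the minima on both sides were optimised at B3LYP-D3(BJ)/def2-SVP, and every other level named here is a single point on those geometries. The level is B3LYP-D3(BJ)/def2-SVP in the gas phase, the energies are given in electronic energy and a barrier is counted from the separated molecules, unless something else is named. Two questions are open. How high is this saddle point? And how far do its barrier and the reaction energy differ from one level to the next?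

The reference comes first: the saddle point stands at a 19.5 kcal/mol barrier above the separated molecules, in electronic energy at B3LYP-D3(BJ)/def2-SVP in the gas phase. Between the two sides the calculation finds a -34.4 kcal/mol reaction energy between the separate, relaxed molecules of the two sides, in electronic energy at B3LYP-D3(BJ)/def2-SVP in the gas phase.

What happens when only the basis set changes, with B3LYP-D3(BJ)/def2-TZVP? The saddle point now stands at a 24.2 kcal/mol barrier above the separated molecules, in electronic energy at B3LYP-D3(BJ)/def2-TZVP//B3LYP-D3(BJ)/def2-SVP in the gas phase. For the reaction, the same single points yield a -26.0 kcal/mol reaction energy between the separate, relaxed molecules of the two sides, in electronic energy at B3LYP-D3(BJ)/def2-TZVP//B3LYP-D3(BJ)/def2-SVP in the gas phase. How large is the shift? Going from B3LYP-D3(BJ)/def2-SVP to B3LYP-D3(BJ)/def2-TZVP//B3LYP-D3(BJ)/def2-SVP, in electronic energy in the gas phase, raises the barrier, counted from the separated molecules, by 4.7 kcal/mol.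

Now take PBE0-D3(BJ)/def2-SVP, which carries the basis set of the geometry's own level. What does the saddle point cost there? It comes out at an 18.7 kcal/mol barrier above the separated molecules, in electronic energy at PBE0-D3(BJ)/def2-SVP//B3LYP-D3(BJ)/def2-SVP in the gas phase. The reaction, on the same footing, comes to a -43.7 kcal/mol reaction energy between the separate, relaxed molecules of the two sides, in electronic energy at PBE0-D3(BJ)/def2-SVP//B3LYP-D3(BJ)/def2-SVP in the gas phase. A sceptic still wants the difference stated. Going from B3LYP-D3(BJ)/def2-SVP to PBE0-D3(BJ)/def2-SVP//B3LYP-D3(BJ)/def2-SVP, in electronic energy in the gas phase, moves the barrier, counted from the separated molecules, by 0.8 kcal/mol: the two values count as about the same.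

What of ωB97X-D/def2-SVP, again with that basis set? Here the calculation places the saddle point at a 22.0 kcal/mol barrier above the separated molecules, in electronic energy at ωB97X-D/def2-SVP//B3LYP-D3(BJ)/def2-SVP in the gas phase. The two sides stand at a -41.1 kcal/mol reaction energy between the separate, relaxed molecules of the two sides, in electronic energy at ωB97X-D/def2-SVP//B3LYP-D3(BJ)/def2-SVP in the gas phase. Going from B3LYP-D3(BJ)/def2-SVP to ωB97X-D/def2-SVP//B3LYP-D3(BJ)/def2-SVP, in electronic energy in the gas phase, raises the barrier, counted from the separated molecules, by 2.5 kcal/mol.

What does a change of basis set do under that name? With ωB97X-D/6-311+G(d,p) the saddle point stands at a 23.9 kcal/mol barrier above the separated molecules, in electronic energy at ωB97X-D/6-311+G(d,p)//B3LYP-D3(BJ)/def2-SVP in the gas phase. The reaction comes to a -34.9 kcal/mol reaction energy between the separate, relaxed molecules of the two sides, in electronic energy at ωB97X-D/6-311+G(d,p)//B3LYP-D3(BJ)/def2-SVP in the gas phase. Going from B3LYP-D3(BJ)/def2-SVP to ωB97X-D/6-311+G(d,p)//B3LYP-D3(BJ)/def2-SVP, in electronic energy in the gas phase, raises the barrier, counted from the separated molecules, by 4.4 kcal/mol.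

One level remains to be asked, M06-2X/6-311+G(d,p), on that same basis set. Its saddle point stands at a 24.4 kcal/mol barrier above the separated molecules, in electronic energy at M06-2X/6-311+G(d,p)//B3LYP-D3(BJ)/def2-SVP in the gas phase. Its reaction comes to a -33.4 kcal/mol reaction energy between the separate, relaxed molecules of the two sides, in electronic energy at M06-2X/6-311+G(d,p)//B3LYP-D3(BJ)/def2-SVP in the gas phase. Going from B3LYP-D3(BJ)/def2-SVP to M06-2X/6-311+G(d,p)//B3LYP-D3(BJ)/def2-SVP, in electronic energy in the gas phase, raises the barrier, counted from the separated molecules, by 4.9 kcal/mol.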